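Which bonds have to be made and broken in `C[Si](C)(C)C[C:6]1=[C:9](C)[CH2:2][N:1]=[N:5][CH2:8]1>>C[Si](C)(C)C[C:6]([C:9](C)=[CH2:2])=[CH2:8].[N:5]#[N:1]`? C8-N5 breaks and C2-N1 breaks: these are the two bonds that tie the nitrogen atoms to carbon. No bond forms between atoms that were apart in the reactant. The other four changes are changes of order between neighbours that are bonded from the start: C8-C6 rises to a double bond, C9-C2 rises to a double bond, N1-N5 rises to a triple bond, and C6-C9 drops to a single bond.

What does the reactant look like as drawn? `C[C:9]1=[C:6](C[Si](C)(C)C)[CH2:8][N:5]=[N:1][CH2:2]1` is a six-membered ring with two nitrogen atoms bonded to each other. Going round it, one meets C6, C9, C2, N1, N5, C8 and then C6 again. It holds two double bonds, C6-C9 between carbons and N1-N5 between nitrogens. C2 and C8 are methylene carbons, and each links one carbon of C6-C9 to one nitrogen.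

Where do the substituents stand? C9 carries a methyl group. C6 carries a trimethylsilylmethyl group, attached through a methylene carbon outside the ring. None of their bonds is on the list of changes, and both groups stay on their carbons.

What comes out? N1 and N5 leave as `[N:5]#[N:1]`, and the six carbon and nitrogen ring atoms no longer form a ring. The remaining carbon chain is the diene `[CH2:2]=[C:9](C)[C:6](=[CH2:8])C[Si](C)(C)C`, with C6 and C9 as its inner carbons and C2 and C8 as its methylene ends. Counting bond orders as drawn, three units are lost, at C8-N5, C2-N1 and C6-C9, and three are gained, at C8-C6, C9-C2 and N1-N5.

What does this step cost?

Energies are electronic, at B3LYP-D3(BJ)/def2-SVP; the barrier is counted from the minimum at the reactant end of the path; each number in a solvent rests on single points at the gas-phase geometries and is set against the gas phase; 0.5 kcal/mol or less counts as about the same. For the loss of dinitrogen the calculation gives a barrier of 12.4 kcal/mol in the gas phase.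

In the conductor-like model acetonitrile raises the barrier by 2.1 kcal/mol and toluene raises it by 1.2 kcal/mol. In SMD acetonitrile raises the barrier by 2.8 kcal/mol and toluene raises it by 1.6 kcal/mol. The two continuum models part most for acetonitrile: SMD gives a barrier 0.7 kcal/mol higher than the conductor-like model.

By charge is meant the IAO charge. The labelled atoms are the four ring carbons C2, C6, C8 and C9 and the two ring nitrogens N1 and N5 as drawn: at them C8-N5 and C2-N1 break, C8-C6 and C9-C2 rise to double bonds, N1-N5 rises to a triple bond, and C6-C9 drops to a single bond. The labelled atoms bear about as much charge, whatever its sign, at the transition state as at the reactant end of the path. Take 100 steps computed alike whose labelled atoms bear about as much charge, signs aside, at the transition state: acetonitrile in the conductor-like model lowers the barrier in 46 of them, leaves it about the same in 36 and raises it in 18; this step is among the 18 with the higher barrier; in SMD acetonitrile raises this step's barrier.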